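Let us start with what is drawn. One partner is ethane, `[CH3:6][CH3:2]`: two saturated carbons, C2 and C6, joined to each other, and each carries one of the hydrogens that matter, H2 on C2 and H6 on C6. The other partner is `[H]/[N:4]=[CH:3]/N(N)N`. Here C3 and N4 share a double bond, N4 bears one hydrogen, and C3 bears one hydrogen and a nitrogen that itself holds two amino groups. Nothing else sits next to the reacting atoms.

Now the products, `[CH2:6]=[CH2:2]` and `[NH2:4][CH2:3]N(N)N`. H2 ends up on carbon and H6 on nitrogen, so two bonds form, H2-C3 and H6-N4. Two bonds break, C2-H2 and C6-H6. Between the carbons of ethane, C2-C6 rises to a double bond. In the other partner, C3-N4 drops to a single bond. We write the whole step as `[CH3:6][CH3:2].[H]/[N:4]=[CH:3]/N(N)N>>[CH2:6]=[CH2:2].NN(N)[CH2:3][NH2:4]`. At the saddle point the reacting atoms form a ring of six atoms: C2, C6, H6, N4, C3, H2.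

The saddle point and the minima on both sides were optimised at B3LYP-D3(BJ)/def2-SVP, and the other levels are single points on those structures. Before any energy we fix our convention: what follows is electronic energy at B3LYP-D3(BJ)/def2-SVP in the gas phase wherever nothing else is named, with each barrier counted from the separated molecules.

What is open for us? How high is the barrier of this double hydrogen transfer, and how far does the number differ from one level to the next?

We take the shifts first, beginning with the level nearest in name. On these structures, in electronic energy in the gas phase, the change from B3LYP-D3(BJ)/def2-SVP to B3LYP/def2-SVP//B3LYP-D3(BJ)/def2-SVP raises the barrier, counted from the separated molecules, by 5.0 kcal/mol. Next, in electronic energy in the gas phase, the change from B3LYP-D3(BJ)/def2-SVP to M06-2X/def2-TZVP//B3LYP-D3(BJ)/def2-SVP raises the barrier, counted from the separated molecules, by 6.4 kcal/mol. For the third of the other levels, in electronic energy in the gas phase, the change from B3LYP-D3(BJ)/def2-SVP to ωB97M-V/def2-TZVP//B3LYP-D3(BJ)/def2-SVP raises the barrier, counted from the separated molecules, by 7.6 kcal/mol.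

Now we write the barriers themselves on the board, in the same order: keeping the structures of the saddle point and of the minima on both sides as B3LYP-D3(BJ)/def2-SVP gave them, the barrier in electronic energy above the separated molecules in the gas phase is 54.9 kcal/mol at B3LYP-D3(BJ)/def2-SVP, 60.0 kcal/mol at B3LYP/def2-SVP, 61.3 kcal/mol at M06-2X/def2-TZVP and 62.5 kcal/mol at ωB97M-V/def2-TZVP.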